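Around the reacting atoms of `C[C:7](=[O:4])[N:3](C)[Si:9](C)(C)C(F)F>>C/[C:7]([O:4][Si:9](C)(C)C(F)F)=[N:3]\C` stand a methyl group on C7, a methyl group on N3, and two methyl groups and a difluoromethyl group on Si9. The step drawn here, read from left to right, is a 1,3-shift of a silyl group from nitrogen to oxygen. The reactant is a neutral, open-chain tertiary amide of acetic acid. Its carbonyl carbon C7 has three neighbours: the carbon of its methyl group, O4 through a double bond, and N3 through a single bond. O4 is terminal and has C7 as its one neighbour. N3 has three neighbours, all joined by single bonds: C7, its methyl carbon and Si9. Si9 has four single bonds: to N3, to the two methyl carbons and to the carbon of the difluoromethyl group, which bears two fluorine atoms and one hydrogen. In the drawing, Si9, N3, C7 and O4 form an open chain with Si9 and O4 at its ends. No ring is drawn on either side, and neither molecule carries a formal charge. The Si9-N3 bond breaks and a new Si9-O4 bond forms. The N3-C7 bond rises to a double bond, and C7-O4 drops to a single bond. The bonds to the methyl groups and to the difluoromethyl group stand outside the list of changes. The product is an open-chain isomer of the reactant, in which the methyl group on N3 is drawn on the same side of the new double bond as the methyl group on C7. Counted from the reactant at its lowest located minimum: electronic energies, gas phase, geometries from B3LYP-D3(BJ)/def2-SVP throughout. This step's barrier is 12.9 kcal/mol at B3LYP/def2-SVP and 13.9 kcal/mol at B3LYP-D3(BJ)/def2-SVP: it moves by +1.0 kcal/mol. Over 105 steps of the class, computed alike, that change has a median of +1.0 kcal/mol; its middle eight tenths run from +0.5 kcal/mol to +1.4 kcal/mol: this step lies inside that span. A next step of this class computed alike: its barrier at B3LYP/def2-SVP plus the class's median, give or take 0.5 kcal/mol, is what to expect at B3LYP-D3(BJ)/def2-SVP: it held in eight of ten or more of these steps. For this step the sum is 13.9 kcal/mol and the barrier at B3LYP-D3(BJ)/def2-SVP 13.9 kcal/mol: 0.0 kcal/mol apart, within the allowance; without the median added the miss is 1.0 kcal/mol; this step is itself among the 105 steps counted.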